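`CC(C)[C:1]1=[CH:6][CH2:3][N:4]=[N:2][C@@H:7]1C>>CC(C)/[C:1]([CH:6]=[CH2:3])=[CH:7]\C.[N:4]#[N:2]`

`CCOC(=O)[C:1]1=[CH:6][CH2:3][N:4]=[N:2][C@H:7]1C>>CCOC(=O)/[C:1]([CH:6]=[CH2:3])=[CH:7]\C.[N:4]#[N:2]`

The pair shown is made of two reactions of a single class: each time, from left to right as drawn, a retro-Diels-Alder loss of dinitrogen from a 3,6-dihydropyridazine to a diene.

The isopropyl member and the ethoxycarbonyl member share one skeleton and one set of bond changes. On the left-hand side of each stands a single six-membered ring holding two adjacent nitrogen atoms; on the right-hand side stand two molecules, an open-chain diene and dinitrogen. Two bonds break, C3-N4 and C7-N2, and these are the only links between the two nitrogen atoms and the carbon atoms of the ring. On the right-hand side, C3-C6 rises to a double bond, C1-C7 rises to a double bond and N2-N4 rises to a triple bond. C6-C1, drawn double on the left-hand side, drops to a single bond. Each of these bonds joins atoms that are already bonded on the left-hand side, and the right-hand side has no new connection between atoms. The one group that is changed is the substituent on C1: isopropyl in the isopropyl member, ethoxycarbonyl in the ethoxycarbonyl member. It sits on C1 on both sides, an atom whose bonds to C6 and C7 change order and which holds neither of the bonds that break. C1 is next to C7, one end of the C7-N2 bond. On the right-hand side C1 is an inner carbon atom of the diene.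

Right-hand side less left-hand side, taken between the separate, relaxed molecules of the two sides: that is either member's reaction energy; only the level changes; the reaction energies stay electronic and in the gas phase; reaction energies are ranked with their signs, the more negative being the lower, and not ranked at 1.0 kcal/mol or less apart; the same structures, those optimised at B3LYP-D3(BJ)/def2-SVP, are used at both levels.

The isopropyl member has a reaction energy of -28.1 kcal/mol at B3LYP-D3(BJ)/def2-SVP, the ethoxycarbonyl member one of -27.0 kcal/mol; the two differ by 1.1 kcal/mol, with the isopropyl member the lower.

The isopropyl member's reaction energy at B3LYP-D3(BJ)/def2-TZVP amounts to -34.1 kcal/mol, the ethoxycarbonyl member's to -32.9 kcal/mol: the isopropyl member is lower in reaction energy by 1.2 kcal/mol.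

The ethoxycarbonyl member's reaction energy less the isopropyl member's equals the energy of an exchange on paper, in which the ethoxycarbonyl member's reaction runs forwards and the isopropyl member's backwards.

On going from B3LYP-D3(BJ)/def2-SVP to B3LYP-D3(BJ)/def2-TZVP the reaction energy of the isopropyl member shifts by -6.0 kcal/mol, the one of the ethoxycarbonyl member by -5.9 kcal/mol; with its sign, the difference is +1.1 kcal/mol before and +1.2 kcal/mol after the change, 0.1 kcal/mol apart.

For this class the count runs over 315 pairs, which draw on 253 reactions: the median sizes are 6.1 kcal/mol for the shift of a reaction energy and 0.3 kcal/mol for the change of a difference; in eight pairs out of ten the change stays at 0.7 kcal/mol or less; ranking is possible at B3LYP-D3(BJ)/def2-SVP for 240 pairs: at B3LYP-D3(BJ)/def2-TZVP the ranking comes out the same in 224, opposite in none, too close to call in 16; the pairs counted for the class include this pair.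

If a pair is a new one of this class, the difference at B3LYP-D3(BJ)/def2-TZVP can be put equal to the one at B3LYP-D3(BJ)/def2-SVP, a rule that is off by 0.7 kcal/mol or less eight times out of ten; the lower member stays the lower in 224 of 240 pairs that can be ranked; a difference changes by 0.3 kcal/mol in the median, a reaction energy on its own shifts by 6.1 kcal/mol: at least twice as much; what is measured is the change of level, not the error of either level.

Carried over unchanged, this pair's difference would be off by 0.1 kcal/mol, within the 0.7 kcal/mol allowed; the isopropyl member stays the lower member, at B3LYP-D3(BJ)/def2-SVP and at B3LYP-D3(BJ)/def2-TZVP.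

How often such an estimate holds was counted on some computed cases of the class; for further cases it may hold less often.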